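In `FC(F)[C:6]1=[CH:10]CCC1` the double bond joins C6 and C10 inside a five-membered ring. C6 carries the difluoromethyl group and a ring methylene; C10 carries one hydrogen and a ring methylene. In `C[C:8](=[O:1])[O:7][OH:4]` O4 carries H4 and is bonded to O7, and O7 is bonded to C8, which also carries the doubly bonded O1 and a methyl group. The step as drawn is `FC(F)[C:6]1=[CH:10]CCC1.C[C:8](=[O:1])[O:7][OH:4]>>FC(F)[C@@:6]12CCC[C@@H:10]1[O:4]2.C[C:8]([OH:1])=[O:7]`.

As drawn, from left to right, this step is an epoxidation of an alkene by a peracid (the Prilezhaev reaction).

Which bonds have to change? C6-O4 and C10-O4 form, and a three-membered ring closes on the product side. O4-O7 and O4-H4 break, and H4-O1 forms. C6-C10 drops to a single bond. C8-O1 drops to a single bond, and O7-C8 rises to a double bond.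

Where do the structures come from? The saddle point and the minima on both sides were optimised at B3LYP-D3(BJ)/def2-SVP. Every other level here is a single point on those structures.

How high is the barrier at the level of the structures themselves? Unless something else is named, barriers are counted from the separated molecules and given in electronic energy, in the gas phase, at B3LYP-D3(BJ)/def2-SVP. The step has to cross a barrier that comes to 10.3 kcal/mol in electronic energy above the separated molecules at B3LYP-D3(BJ)/def2-SVP in the gas phase. And how do its two sides stand to each other? The step comes with a -51.8 kcal/mol reaction energy in electronic energy between the separate, relaxed molecules of the two sides at B3LYP-D3(BJ)/def2-SVP in the gas phase.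

What does ωB97M-V/def2-TZVP give for the same saddle point? The calculation finds a barrier that comes to 22.8 kcal/mol in electronic energy above the separated molecules at ωB97M-V/def2-TZVP//B3LYP-D3(BJ)/def2-SVP in the gas phase. For the two sides, the step comes out with a -53.4 kcal/mol reaction energy in electronic energy between the separate, relaxed molecules of the two sides at ωB97M-V/def2-TZVP//B3LYP-D3(BJ)/def2-SVP in the gas phase. How large is the shift in the barrier? From B3LYP-D3(BJ)/def2-SVP to ωB97M-V/def2-TZVP//B3LYP-D3(BJ)/def2-SVP the barrier, counted from the separated molecules, rises by 12.5 kcal/mol; both barriers are in electronic energy in the gas phase.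

The next question is what ωB97X-D/6-311+G(d,p) gives. The saddle point now stands at a barrier that comes to 20.2 kcal/mol in electronic energy above the separated molecules at ωB97X-D/6-311+G(d,p)//B3LYP-D3(BJ)/def2-SVP in the gas phase. Between the two sides lies a -55.3 kcal/mol reaction energy in electronic energy between the separate, relaxed molecules of the two sides at ωB97X-D/6-311+G(d,p)//B3LYP-D3(BJ)/def2-SVP in the gas phase. And the shift in the barrier here? From B3LYP-D3(BJ)/def2-SVP to ωB97X-D/6-311+G(d,p)//B3LYP-D3(BJ)/def2-SVP the barrier, counted from the separated molecules, rises by 9.9 kcal/mol; both barriers are in electronic energy in the gas phase.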